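`[C@@H:7]1([CH2:8][N:2]([CH2:4][CH2:1][CH2:5]1)[CH3:6])[N:3](CC(C)C)Cc1cc(ccc1C#N)Cl`

The molecule holds a piperidine ring and a benzene ring, which share no atom and are joined through the tertiary amine nitrogen N3. N3 is bonded directly to C7 of the piperidine ring, reaches the benzene ring through a methylene link, and also carries an isobutyl group. The benzene ring bears a chlorine atom and a nitrile group, and the piperidine nitrogen N2 carries the methyl group C6.

`[C@@H:7]1([CH2:8][N:2]([CH2:4][CH2:1][CH2:5]1)[CH3:6])[N:3](CC(C)C)Cc1cc(ccc1C#N)Cl`

The moving part is the piperidine ring itself, C7-C8-N2-C4-C1-C5, with N3 and C6 attached to it as substituents. The motion is a piperidine ring leaving its chair. The chair is the one in which N3 on C7 is equatorial and C6 on N2 is axial. A chair with an axial group need not be the lower of the ring's two chairs. OrbMol v2 (a neural network potential) gave both geometries and energies.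

The forecaster judged this the less favourable chair, with the amino group on C7 comfortably placed but the methyl C6 on N2 suffering gauche-type contacts with the axial hydrogens on C1 and C7. From that strained start, the forecaster took plain cyclohexane as the reference for both the barrier and the twist-boat. Nitrogen in the ring seemed to cut the torsional cost, on the view that bonds around N2 eclipsed weakly, deformed easily and left that atom without an axial hydrogen; the first of these is probably mistaken, as a tertiary amine's C-N bonds are no easier to eclipse than C-C bonds. As the ring flattened around N2, the forecaster reasoned, the methyl C6 would swing outward and shed its strain, bringing both the barrier and the end point below the parent values. The isobutyl and cyanobenzyl arms of the amino group on C7 appeared able to stay pseudo-equatorial in the twist-boat and rotate away, adding only a minor penalty through eclipsing at C7-C8 and C7-C5. N3 was judged to sit near the ring without real contact, which offered no specific stabilisation. The forecast therefore placed the twist-boat somewhat above the start and the barrier somewhat below the parent value.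

The potential was built to copy ωB97M-V in def2-TZVPD. The ring starts as a chair and ends as a twist-boat. Counting starts at the starting form, in gas-phase electronic energy. The ring climbs to a saddle point 8.6 kcal/mol above the start. The path was followed from a single initial conformer. The guess of 8.8 kcal/mol for the barrier was 0.2 kcal/mol too high. The second minimum sits 4.5 kcal/mol above the first. For the end minus the start the forecast came to 3.2 kcal/mol, 1.3 kcal/mol too low. The path also contains a return barrier of 4.1 kcal/mol. The ring's puckering amplitude goes from 0.55 Å in the chair to 0.54 Å in the transition structure and to 0.77 Å in the twist-boat. At the transition state the total of the bond angles around N2 comes to 336°; it is about 340° in the chair and about 335° in the twist-boat. The other chair lies beyond this step and was not calculated.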